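`[CH2:1]=[N+:5]=[N-:8].C/[CH:7]=[CH:3]/[N+](=O)[O-]>>C[C@@H:7]1[CH2:1][N:5]=[N:8][C@H:3]1[N+](=O)[O-]`

`[CH2:1]=[N+:5]=[N-:8].C/[CH:7]=[CH:3]/C>>C[C@H:7]1[CH2:1][N:5]=[N:8][C@@H:3]1C`

The two reactions drawn here belong to one class: read from left to right, each is a 1,3-dipolar cycloaddition of a diazo compound to an alkene.

Only one thing changes between the two drawings: the group on C3, a nitro group in the nitro member and a methyl group in the methyl member. It sits directly on a reacting atom: C3 is an alkene carbon that gains a bond. Everything else is shared. The diazo compound is diazomethane, with C1 as its carbon, N5 as the central nitrogen with the formal plus charge, and N8 as the terminal nitrogen with the formal minus charge. The alkene is trans in both members, with C7 and C3 as its two carbons, and C7 bears a methyl group. Two bonds form: C1-C7 and N8-C3. C1-N5 drops to a single bond, and C7-C3 drops to a single bond. Each product is a pyrazoline, a five-membered ring of C1, N5, N8, C3 and C7 with a nitrogen-nitrogen double bond and no formal charges on its ring atoms. C3 keeps its group in each product, and C7 its methyl group.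

Two barriers that lie 1.0 kcal/mol or less apart count as too close to call; the kind of energy and the medium stay the same throughout: electronic energy, in the gas phase; the energies at both levels rest on the geometries optimised at B3LYP-D3(BJ)/def2-SVP; for either member a barrier is the height above the separated molecules. For the nitro member the barrier at M06-2X/def2-TZVP is 10.8 kcal/mol, for the methyl member it is 20.2 kcal/mol, a gap of 9.4 kcal/mol with the nitro member as the lower. The barriers at ωB97M-V/def2-TZVP are 10.5 kcal/mol for the nitro member and 19.0 kcal/mol for the methyl member; between the two lies a gap of 8.5 kcal/mol, the nitro member being the lower. The change from M06-2X/def2-TZVP to ωB97M-V/def2-TZVP moves the nitro member's barrier by -0.3 kcal/mol and the methyl member's by -1.2 kcal/mol: the gap (the methyl member's barrier less the nitro member's) goes from +9.4 kcal/mol to +8.5 kcal/mol and so moves by 0.9 kcal/mol. Across 133 counted pairs of 152 reactions in this class, the same change of level moves a barrier by 1.2 kcal/mol in the median and a pair's gap by 0.3 kcal/mol, sizes without sign; eight of ten gaps move by 0.6 kcal/mol or less; the order that is called at M06-2X/def2-TZVP, in 110 pairs, stands at ωB97M-V/def2-TZVP in 109, is turned round in none and is too close to call in 1; this pair is among those counted. For a further pair of this class, the gap at M06-2X/def2-TZVP carries over to ωB97M-V/def2-TZVP as it is, within 0.6 kcal/mol in eight cases of ten; a single barrier is another matter: its median move, 1.2 kcal/mol, is at least twice the gap's, 0.3 kcal/mol; none of these numbers says how accurate either level is. This pair's gap moves by 0.9 kcal/mol, beyond the allowance of 0.6 kcal/mol; and the order stands: the lower barrier is the nitro member's at M06-2X/def2-TZVP and at ωB97M-V/def2-TZVP.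

How often such an estimate holds was counted on some computed cases of the class; for further cases it may hold less often.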